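The step is drawn as `CO[C:1]1=[CH:5][C@@H:10]2[C:7](=O)[O:3][C@H:11]1[C:6](C)=[C:2]2SC>>CO[c:1]1[cH:5][cH:10][c:2](SC)[c:6](C)[cH:11]1.O=[C:7]=[O:3]`. A methoxy group sits on C1, which is double-bonded to C5 and joined to the bridgehead C11. C11 also carries the ring oxygen O3 and is bonded to C6, which bears a methyl group. The other bridgehead, C10, is bonded to C5, to the carbonyl carbon C7 and to C2, which bears a methylthio group and is double-bonded to C6. C7 and O3 make up the lactone bridge between C10 and C11. As drawn, from left to right, this step is a retro-Diels-Alder loss of carbon dioxide from the bicyclic adduct of a 2-pyrone and an alkyne. Two bonds break, C10-C7 and C11-O3. C7 and O3 leave as carbon dioxide, and the six-membered ring of C1, C5, C10, C2, C6 and C11 becomes a benzene ring.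

The forecaster reasoned that the gain of a benzene ring would give a large driving force, so the transition state should come early. The forecaster reasoned that cleaving C11-O3 would place positive charge on C11 and, probably mistakenly, that the methoxy group on C1 should help stabilize it (resonance can spread such a charge to C5 and to the methylthio-bearing C2, but not to C1). It reasoned that breaking C10-C7 would leave a less stabilized centre at C10. The forecaster expected C11-O3 to lengthen first and C10-C7 to follow. It expected a single transition state with no intermediate, so the path should run in one stage. The forecaster reasoned that the gain of the benzene ring would lower the barrier and that the methoxy and methylthio groups would help polarize the transition state.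

What follows is electronic energy at B3LYP-D3(BJ)/def2-SVP in the gas phase wherever nothing else is named, with each barrier counted from the minimum at the reactant end of the path. The bond orders are of Wiberg's kind, in the IAO basis. The bonds to look at are C10-C7 and C11-O3: 4% into the stretch of the path in which the bonds change, the electronic energy at B3LYP-D3(BJ)/def2-SVP in the gas phase stands at 6.4 kcal/mol above the minimum at the reactant end of the path; C10-C7 is 1.55 Å long (bond order 0.89), C11-O3 is 1.59 Å long (0.80).

Where does the transition state lie? The transition state comes at 34% of the stretch of the path in which the bonds change. The blind forecast that the transition state would be early holds: the two breaking bonds have made 36% of their change in bond order at the transition state, on average: by that measure (under 40% early, over 60% late) it is early; where it lies on the way, in per cent of the stretch, is another measure.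

How high is this saddle point? The calculation gives a barrier of 20.4 kcal/mol in electronic energy above the minimum at the reactant end of the path at ωB97M-V/def2-TZVP//B3LYP-D3(BJ)/def2-SVP in the gas phase. Beside it stands a barrier of 14.8 kcal/mol in electronic energy above the minimum at the reactant end of the path at B3LYP-D3(BJ)/def2-SVP in the gas phase. The blind forecast of 27.0 kcal/mol for the barrier in electronic energy above the minimum at the reactant end of the path at B3LYP-D3(BJ)/def2-SVP in the gas phase lies 12.2 kcal/mol over the calculated value.

Do C10-C7 and C11-O3 change together or one after the other? C11-O3 reaches half of its change at 33% of the stretch of the path in which the bonds change, while C10-C7 reaches half of its change at 57% of that stretch. The blind forecast that C11-O3 would change before C10-C7 along the path holds: along the path C11-O3 changes before C10-C7. For the shape of the whole path, the forecast that the path would run in one stage holds: the path runs in one stage.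

Again the bonds to look at are C10-C7 and C11-O3: 74% into the stretch of the path in which the bonds change, the electronic energy at B3LYP-D3(BJ)/def2-SVP in the gas phase stands at 5.7 kcal/mol below the minimum at the reactant end of the path; C10-C7 is 2.07 Å long (bond order 0.25), C11-O3 is 2.31 Å long (0.06). At 74% of that stretch the path is not yet at its end: the energy there lies 43.8 kcal/mol above the minimum at the product end of the path. The step has a reaction energy in electronic energy between the minima at the two ends of the path at B3LYP-D3(BJ)/def2-SVP in the gas phase that comes to -49.5 kcal/mol.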